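Notes to self on the amino shift in `C[C:6](C)=[N:2][C@@H:9](O)[NH:3]C`, going to `C[C:6](C)(/[N:2]=[CH:9]/O)[NH:3]C`.

Start with what sits where. C6 carries two methyl groups and is double-bonded to N2. N2 is singly bonded to C9. C9 carries a hydroxyl group, a hydrogen and the amine nitrogen N3. N3 carries a methyl group and a hydrogen. In the product N3 sits on C6 and C9 keeps its hydroxyl group. Reading the two drawings against each other: N3-C6 forms, C9-N3 breaks, C6-N2 drops to a single bond, and C9-N2 rises to a double bond. The reacting atoms C6, N2, C9 and N3 form a ring of four atoms at the transition state.

What would one expect from the drawings alone? The forecaster reasoned that a ring this small at the top of the path should be costly, and it reasoned that nothing on the substituents would offset that cost. On timing, the forecaster argued that the hydroxyl group on C9 would push electron density into the departing bond, so that the loss of C9-N3 should be assisted. The forecaster pictured C6 with its two methyl groups as hard to reach, so that attack of N3 there would come later. From this it expected C9-N3 to change before N3-C6. It also expected the path to run in two stages over a single transition state, departure with a pivot of the amine across N2 and then closure onto C6. The forecaster thought the reaction should be close to thermoneutral, so it guessed a central transition state.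

Now the calculation. Conventions, so I do not mix them up later: energies are given in electronic energy at B3LYP-D3(BJ)/def2-SVP in the gas phase, unless something else is named, and a barrier is counted from the minimum at the reactant end of the path. Also, the charges are IAO charges and the bond orders are of Wiberg's kind, in the IAO basis.

Where do N3 and C6 stand at the start of the stretch, and what is the energy there? In the calculation, 1% into the stretch of the path in which the bonds change, the electronic energy at B3LYP-D3(BJ)/def2-SVP in the gas phase stands at 31.3 kcal/mol above the minimum at the reactant end of the path; N3-C6 is 2.34 Å long (bond order 0.07), C9-N3 is 1.50 Å long (0.95).

The next thing to look at is the top of the path. The computed path has a barrier in electronic energy above the minimum at the reactant end of the path at B3LYP-D3(BJ)/def2-SVP in the gas phase that comes to 50.0 kcal/mol. Single points on the same geometries give a barrier in electronic energy above the minimum at the reactant end of the path at ωB97M-V/def2-TZVP//B3LYP-D3(BJ)/def2-SVP in the gas phase that comes to 49.1 kcal/mol. On the height: the blind forecast of 40.0 kcal/mol for the barrier in electronic energy above the minimum at the reactant end of the path at B3LYP-D3(BJ)/def2-SVP in the gas phase came out 10.0 kcal/mol too low.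

Where along the stretch is that top? The transition state comes at 41% of the stretch of the path in which the bonds change. The blind forecast that the transition state would be central holds: judged by how far the bond changes have come, the transition state is central.

Which of the two bonds to N3 is further on its way there? N3-C6 is further along than C9-N3 at the transition state. The halfway marks of the two bonds are worth noting side by side: N3-C6 is half changed at 37% of the stretch of the path in which the bonds change, and C9-N3 is half changed at 64% of that stretch. As for the sequence, the blind forecast that C9-N3 would change before N3-C6 along the path does not hold: along the path C9-N3 lags behind N3-C6.

How many stages does the path have? The forecast that the path would run in two stages does not hold: the path has a single stage.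

Finally the product end, where the thing to check is the distance between C9 and the departed N3: 97% into the stretch of the path in which the bonds change, the electronic energy at B3LYP-D3(BJ)/def2-SVP in the gas phase stands at 28.6 kcal/mol above the minimum at the reactant end of the path; N3-C6 is 1.51 Å long (bond order 0.95), C9-N3 is 2.24 Å long (0.09).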